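`CC[N:4]=[N+:2]=[N-:1].Fc1ccccc1[C:9]#[CH:7]>>CC[n:4]1[n:2][n:1][c:9](-c2ccccc2F)[cH:7]1`

`CC[N:4]=[N+:2]=[N-:1].c1coc([C:9]#[CH:7])n1>>CC[n:4]1[n:2][n:1][c:9](-c2ncco2)[cH:7]1`

Read from left to right, both reactions drawn here are of one class: each is a 1,3-dipolar cycloaddition of an azide to an alkyne.

Both members start from the same molecule, ethyl azide, a chain in which the ethyl group stands on N4, N4 is bonded to N2, and N2 is bonded to the terminal N1. The partner in each member is a terminal alkyne: C7 carries a hydrogen, C9 carries a ring, and a triple bond joins the two carbons. In each reaction two bonds form, N4-C7 and N1-C9, and no bond breaks as drawn. The one group that is changed stands on C9, an atom of the alkyne that takes up a new bond to N1. In the 2-fluorophenyl member that group is a benzene ring attached directly to C9, with fluorine on the ring carbon next to the point of attachment. In the oxazol-2-yl member it is a five-membered ring of three carbons, one oxygen and one nitrogen, attached to C9 through the carbon that lies between the oxygen and the nitrogen. Each product is a triazole, a five-membered ring of N4, N2, N1, C9 and C7, which keeps the ethyl group, the hydrogen and the group on C9.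

Either member's barrier starts from the separated molecules; each structure is the one optimised at B3LYP-D3(BJ)/def2-SVP, whatever the level of its energy; gaps of 1.0 kcal/mol or less are left uncalled; electronic energy and the gas phase apply to every barrier here. The 2-fluorophenyl member's barrier stands at 14.5 kcal/mol and the oxazol-2-yl member's at 13.2 kcal/mol at B3LYP-D3(BJ)/def2-SVP: the two lie 1.3 kcal/mol apart, and the oxazol-2-yl member has the lower barrier. At ωB97M-V/def2-TZVP, the 2-fluorophenyl member has a barrier of 19.7 kcal/mol and the oxazol-2-yl member one of 18.2 kcal/mol, a gap of 1.5 kcal/mol with the oxazol-2-yl member as the lower. With the change of level the 2-fluorophenyl member's barrier moves by +5.2 kcal/mol and the oxazol-2-yl member's by +5.0 kcal/mol; with its sign, as the oxazol-2-yl member's barrier less the 2-fluorophenyl member's, the gap reads -1.3 kcal/mol and then -1.5 kcal/mol: a move of 0.2 kcal/mol. Across 420 counted pairs of 327 reactions in this class, barriers move by 6.0 kcal/mol in the median, gaps by 0.4 kcal/mol, each taken without its sign; in eight of ten pairs the gap moves by 0.7 kcal/mol at most; among the 226 pairs with a called gap at B3LYP-D3(BJ)/def2-SVP the order is the same at ωB97M-V/def2-TZVP for 192, the other way round for 1 and too close to call for 33; this pair is among those counted. When a further pair of the class is taken up, carry the gap over from B3LYP-D3(BJ)/def2-SVP to ωB97M-V/def2-TZVP unchanged and allow 0.7 kcal/mol, which covers eight cases of ten; a barrier by itself moves by 6.0 kcal/mol in the median, at least twice as far as a gap (0.4 kcal/mol); none of these numbers says how accurate either level is. For this pair the gap's move is 0.2 kcal/mol: within the 0.7 kcal/mol that covers eight cases of ten; the order of the two holds, with the oxazol-2-yl member the lower at B3LYP-D3(BJ)/def2-SVP as at ωB97M-V/def2-TZVP.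

How often such an estimate holds was counted on some computed cases of the class; for further cases it may hold less often.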